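Start with what is attached where in `C[Si](C)(C)C[C:8]([O:9][CH2:4][CH:6]=[CH2:3])=[CH2:5]`. O9 links two three-carbon arms. On one side it is bonded to C8, which carries a double bond to the methylene end C5 and, as its other substituent, a methylene group bearing the trimethylsilyl group. On the other side O9 is bonded to C4, an allylic methylene, followed by C6 and the terminal methylene C3. So the silicon sits one carbon away from the reacting chain, next to C8, and the allyl arm carries nothing but hydrogen.

The product `C[Si](C)(C)C[C:8](=[O:9])[CH2:5][CH2:3][CH:6]=[CH2:4]` tells which bonds have to change. C5-C3 forms between the two methylene ends, and O9-C4 breaks. C8-O9 rises to a double bond, giving the ketone, and C4-C6 rises to a double bond, giving the new terminal alkene. C5-C8 drops to a single bond, and C6-C3 drops to a single bond. At the transition state the reacting atoms form a ring of six atoms, in a chair shape.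

How high is the climb to that chair? And from which starting point is it counted? A convention comes before any value: the level is ωB97M-V/def2-TZVP//B3LYP-D3(BJ)/def2-SVP in the gas phase and the energies are given in electronic energy, unless something else is named; a barrier is counted from the reactant at its lowest located minimum.

On that footing the rearrangement has a barrier in electronic energy above the reactant at its lowest located minimum at ωB97M-V/def2-TZVP//B3LYP-D3(BJ)/def2-SVP in the gas phase that comes to 32.0 kcal/mol.

The reactant is a flexible chain, and the path from the saddle point back toward the reactant ends in a minimum of its own. Counted from there, the same saddle point has a barrier in electronic energy above the minimum at the reactant end of the path at ωB97M-V/def2-TZVP//B3LYP-D3(BJ)/def2-SVP in the gas phase that comes to 27.7 kcal/mol.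

What do other levels make of the same geometries? Side by side, the barrier in electronic energy above the reactant at its lowest located minimum in the gas phase, always with the saddle point and the minima on both sides as optimised at B3LYP-D3(BJ)/def2-SVP, comes to 27.5 kcal/mol at B3LYP-D3(BJ)/def2-SVP, 31.9 kcal/mol at M06-2X/6-311+G(d,p), 28.5 kcal/mol at PBE0-D3(BJ)/def2-TZVP, 32.4 kcal/mol at ωB97X-D/def2-TZVP and 32.0 kcal/mol at ωB97M-V/def2-TZVP.

Against the level used for the geometry itself, going from B3LYP-D3(BJ)/def2-SVP to M06-2X/6-311+G(d,p)//B3LYP-D3(BJ)/def2-SVP, in electronic energy in the gas phase, raises the barrier, counted from the reactant at its lowest located minimum, by 4.4 kcal/mol.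

Likewise, going from B3LYP-D3(BJ)/def2-SVP to ωB97X-D/def2-TZVP//B3LYP-D3(BJ)/def2-SVP, in electronic energy in the gas phase, raises the barrier, counted from the reactant at its lowest located minimum, by 4.9 kcal/mol.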